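`CC/[N:6]=[C:3](\COC(C)=O)[N:8](C)[C:7](C)=O`

An acetyl group and a methyl group on N8, an ethyl group on N6 and an acetoxymethyl group on C3: these are what sit at the reacting atoms of `CC/[N:6]=[C:3](\COC(C)=O)[N:8](C)[C:7](C)=O>>CC[N:6](/[C:3](COC(C)=O)=[N:8]/C)[C:7](C)=O`. The step drawn here, read from left to right, is a 1,3-shift of an acyl group between the two nitrogens of an amidine.

What is the reactant made of? C3 is the amidine carbon. It carries a double bond to N6, a single bond to N8 and a methylene group. That methylene group is joined through an oxygen to a carbonyl carbon bearing a methyl group: the side chain on C3 is an acetate ester. N6 carries the ethyl group and is otherwise bonded to C3 alone. N8 is a nitrogen with three single bonds: to C3, to its methyl group and to C7. C7 is the carbonyl carbon of the acetyl group on N8, and it bears a methyl group and a doubly bonded oxygen.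

Which bonds change? C7-N6 is the new bond, and C7-N8 breaks. N8-C3 rises to a double bond, and C3-N6 drops to a single bond. These four bonds are all that change: the bonds within the acetyl group, the side chain on C3, the ethyl group and the methyl group on N8 are drawn alike on both sides.

What is new in the product? N6 now bears the acetyl group beside the ethyl group and is singly bonded to C3. N8 bears its methyl group and a double bond to C3.

Gas phase, electronic energies, barriers from the reactant at its lowest located minimum; the geometries come from B3LYP-D3(BJ)/def2-SVP. At M06-2X/def2-TZVP this step's barrier is 36.2 kcal/mol, at ωB97M-V/def2-TZVP 34.2 kcal/mol: a move by -2.0 kcal/mol. Of its class 49 steps are computed alike: for them that move has a median of -1.7 kcal/mol, and eight of ten lie between -2.0 kcal/mol and -1.3 kcal/mol: this step lies at the lower edge of that span. A next step of this class computed alike: its barrier at M06-2X/def2-TZVP plus the class's median, give or take 0.4 kcal/mol, is what to expect at ωB97M-V/def2-TZVP: it held in eight of ten or more of these steps. For this step the sum is 34.5 kcal/mol and the barrier at ωB97M-V/def2-TZVP 34.2 kcal/mol: 0.3 kcal/mol apart, within the allowance; taken as it is, the barrier at M06-2X/def2-TZVP misses that at ωB97M-V/def2-TZVP by 2.0 kcal/mol; this step is one of the 49 steps counted.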